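What is joined to what when these two molecules react, and what sits at the atoms that do the joining?

Start with the groups at the reacting atoms, as drawn in `FC(F)(F)[C:6]#[N+:2][S-:3].O=S(=O)(c1ccc(Cl)cc1)[C:5]#[N:9]>>O=S(=O)(c1ccc(Cl)cc1)[c:5]1[s:3][n:2][c:6](C(F)(F)F)[n:9]1`: on the left side, C6 carries a trifluoromethyl group, and C5 carries a sulfonyl sulfur that bears two oxygens and a phenyl ring with chlorine para to that sulfur. As drawn, from left to right, this step is a 1,3-dipolar cycloaddition of a nitrile sulfide to a nitrile. In the nitrile sulfide, C6 is triple-bonded to N2, and N2 is bonded to S3, which ends the chain with no further substituent. This molecule has two formal charges, plus on N2 and minus on S3. In the nitrile, C5 is triple-bonded to N9, and N9 ends the molecule with no substituent. The right side holds one molecule with no formal charges, built around a five-membered ring of S3, N2, C6, N9 and C5: one sulfur, two nitrogens and two carbons. Two bonds form. C6-N9 joins the carbon of the nitrile sulfide to the nitrogen of the nitrile, and S3-C5 joins the sulfur of the nitrile sulfide to the carbon of the nitrile. Nothing breaks: C6-N2 and N9-C5, drawn as triple bonds on the left side, stand as ring bonds on the right side.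

By reaction energy is meant the difference between the separate, relaxed molecules of the two sides; the energies are electronic, in the gas phase; one set of geometries, optimised at B3LYP-D3(BJ)/def2-SVP, serves both levels. This step's reaction energy is -60.2 kcal/mol at B3LYP/def2-SVP and -67.8 kcal/mol at B3LYP-D3(BJ)/def2-SVP; the shift is -7.6 kcal/mol. Over 61 counted steps of this class, the shift has a median of -7.0 kcal/mol, eight of ten from -7.8 kcal/mol to -5.9 kcal/mol; this step is among those counted and lies inside that span. For a further step of this class, the estimate of the reaction energy at B3LYP-D3(BJ)/def2-SVP is the value at B3LYP/def2-SVP less 7.0 kcal/mol, usually to within 1.1 kcal/mol, as far as that span reaches from the median; such a margin covers the move from one level to the other and says nothing of the error left at the second. Worked on this step, -60.2 kcal/mol less 7.0 kcal/mol makes -67.2 kcal/mol; the value computed at B3LYP-D3(BJ)/def2-SVP is -67.8 kcal/mol, 0.6 kcal/mol away, inside the margin.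

How often such an estimate holds was counted on some computed cases of the class; for further cases it may hold less often.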